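The alcohol `[CH3:6][OH:7]` carries its hydroxyl group on C6, and H6 is one of the hydrogens on that same carbon. In `C=C[N:9]=[CH2:2]`, N9 bears a vinyl group on one side and is double-bonded to the methylene end C2 on the other. The hydroxyl hydrogen H7 sits on O7, next to C6.

Which bonds must change to reach the products? The labelled step is `[OH:7][CH3:6].C=C[N:9]=[CH2:2]>>[O:7]=[CH2:6].C=C[NH:9][CH3:2]`. H6 passes from C6 to C2, and H7 passes from O7 to N9. So H6-C2 and H7-N9 form, and C6-H6 and O7-H7 break. C6-O7 rises to a double bond in `C=O`, and C2-N9 drops to a single bond in `C=CNC`. The vinyl group appears unchanged on the product side.

What structure connects the two sides? At the saddle point, the reacting atoms form a ring of six atoms: C6, H6, C2, N9, H7 and O7. This saddle point and the minima on both sides were optimised at B3LYP-D3(BJ)/def2-SVP. Every other level used here is a single point on those geometries.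

How high is the barrier at the level of the geometries, and what is the energy of the whole step? The level is B3LYP-D3(BJ)/def2-SVP in the gas phase and the energies are given in electronic energy, unless something else is named; a barrier is counted from the separated molecules. For this hydrogen transfer, the calculation finds a barrier of 19.4 kcal/mol in electronic energy above the separated molecules at B3LYP-D3(BJ)/def2-SVP in the gas phase. The whole step has a reaction energy in electronic energy between the separate, relaxed molecules of the two sides at B3LYP-D3(BJ)/def2-SVP in the gas phase that comes to -8.8 kcal/mol.

What do single points at M06-2X/def2-TZVP give for the same structures? The saddle point lies at a barrier of 29.7 kcal/mol in electronic energy above the separated molecules at M06-2X/def2-TZVP//B3LYP-D3(BJ)/def2-SVP in the gas phase. For the whole step, this calculation yields a reaction energy in electronic energy between the separate, relaxed molecules of the two sides at M06-2X/def2-TZVP//B3LYP-D3(BJ)/def2-SVP in the gas phase that comes to -5.9 kcal/mol. In electronic energy in the gas phase, the change from B3LYP-D3(BJ)/def2-SVP to M06-2X/def2-TZVP//B3LYP-D3(BJ)/def2-SVP raises the barrier, counted from the separated molecules, by 10.2 kcal/mol.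

And what do single points at ωB97M-V/def2-TZVP give? Here the hydrogen transfer has a barrier of 30.0 kcal/mol in electronic energy above the separated molecules at ωB97M-V/def2-TZVP//B3LYP-D3(BJ)/def2-SVP in the gas phase. The two sides of the step are separated by a reaction energy in electronic energy between the separate, relaxed molecules of the two sides at ωB97M-V/def2-TZVP//B3LYP-D3(BJ)/def2-SVP in the gas phase that comes to -7.1 kcal/mol. In electronic energy in the gas phase, the change from B3LYP-D3(BJ)/def2-SVP to ωB97M-V/def2-TZVP//B3LYP-D3(BJ)/def2-SVP raises the barrier, counted from the separated molecules, by 10.6 kcal/mol.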